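`C=C[C:8]#[N+:2][O-:9].C/[N:7]=[CH:4]/CC(F)F`

Which bonds have to be made and broken between the labelled atoms C8, N2, O9, N7 and C4 in `C=C[C:8]#[N+:2][O-:9].C/[N:7]=[CH:4]/CC(F)F>>C=C[C:8]1=[N:2][O:9][C@H:4](CC(F)F)[N:7]1C`?

The step drawn here, read from left to right, is a 1,3-dipolar cycloaddition of a nitrile oxide to an imine.

Two bonds have to be made, C8-N7 and O9-C4, and no bonded pair of atoms comes apart. Take the left side. The nitrile oxide `C=C[C:8]#[N+:2][O-:9]` is a short chain: a vinyl group on C8, a triple bond from C8 to N2, and a single bond from N2 to O9, with a formal positive charge on N2 and a formal negative charge on O9. The imine `C/[N:7]=[CH:4]/CC(F)F` has a double bond between N7 and C4. N7 carries a methyl group. C4 carries one hydrogen and a methylene group, and that methylene group ends in a carbon with two fluorines and one hydrogen. On the right stands one molecule, `C=C[C:8]1=[N:2][O:9][C@H:4](CC(F)F)[N:7]1C`, a five-membered ring running C8, N2, O9, C4, N7 and back to C8. C8-N2 is a double bond here, and N7-C4 drops to a single bond. Neither N2 nor O9 bears a formal charge on this side. In the ring, C4 is a stereocentre, drawn with one configuration.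

By reaction energy is meant the difference between the separate, relaxed molecules of the two sides; electronic energies in the gas phase are used throughout; the two levels differ in how the energy is computed, not in the structures: the geometries are those of B3LYP-D3(BJ)/def2-SVP. This step's reaction energy reads -41.5 kcal/mol at M06-2X/def2-TZVP and -44.4 kcal/mol at ωB97M-V/def2-TZVP: a shift of -2.9 kcal/mol. In this class, with 74 steps counted, the same change of level shifts the reaction energy by -2.8 kcal/mol in the median, by -3.5 kcal/mol to -1.8 kcal/mol in eight of ten; among those counted, this step lies inside that span. With a further step of this class in hand, the estimate of the reaction energy at ωB97M-V/def2-TZVP is the value at M06-2X/def2-TZVP less 2.8 kcal/mol, with a margin of 1.0 kcal/mol, that span's farthest reach from its median; such a margin covers the move from one level to the other and says nothing of the error left at the second. On this step: -41.5 kcal/mol less 2.8 kcal/mol gives -44.3 kcal/mol, where ωB97M-V/def2-TZVP gives -44.4 kcal/mol, a gap of 0.1 kcal/mol, inside the margin.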